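`C[C:10]1=[C:1](C2CCCC2)[O:9][C:5](=[O:2])[C:4]1=[O:3]`

A methyl group sits on C10 and a cyclopentyl group on C1 in this reaction: `C[C:10]1=[C:1](C2CCCC2)[O:9][C:5](=[O:2])[C:4]1=[O:3]>>C[C:10]([C:1](C1CCCC1)=[O:9])=[C:4]=[O:3].[C-:5]#[O+:2]`. The ring on the left has five atoms: C10, C1, O9, C5 and C4. C1 carries the ring oxygen O9, and the two carbonyl carbons C5 and C4 stand side by side, with O2 on C5 and O3 on C4. C5 is held in the ring by two bonds, O9-C5 and C5-C4, and both break. C5 leaves with O2 as carbon monoxide, and C5-O2 rises to a triple bond. In the open chain on the right, O9-C1 rises to a double bond, C10-C1 drops to a single bond and C4-C10 rises to a double bond. The step drawn here, read from left to right, is a loss of carbon monoxide from a furan-2,3-dione to an alpha-oxoketene.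

How high is the saddle point on the way there, and how much does that number differ from one level to the next? The saddle point and the minima on both sides were optimised at B3LYP-D3(BJ)/def2-SVP, and each other level here is a single point on those geometries. For the energies, the level is B3LYP-D3(BJ)/def2-SVP in the gas phase and the energies are given in electronic energy, unless something else is named; a barrier is counted from the reactant at its lowest located minimum.

At the geometry's own level, the step faces a 32.2 kcal/mol barrier in electronic energy above the reactant at its lowest located minimum at B3LYP-D3(BJ)/def2-SVP in the gas phase. The first single point gives a 34.0 kcal/mol barrier in electronic energy above the reactant at its lowest located minimum at M06-2X/6-31G(d)//B3LYP-D3(BJ)/def2-SVP in the gas phase. Next comes a 36.7 kcal/mol barrier in electronic energy above the reactant at its lowest located minimum at PBE0-D3(BJ)/def2-TZVP//B3LYP-D3(BJ)/def2-SVP in the gas phase. Another functional brings a 33.4 kcal/mol barrier in electronic energy above the reactant at its lowest located minimum at ωB97X-D/6-311+G(d,p)//B3LYP-D3(BJ)/def2-SVP in the gas phase. That functional on a different basis set gives a 34.3 kcal/mol barrier in electronic energy above the reactant at its lowest located minimum at ωB97X-D/def2-TZVP//B3LYP-D3(BJ)/def2-SVP in the gas phase. The last single point gives a 32.1 kcal/mol barrier in electronic energy above the reactant at its lowest located minimum at ωB97M-V/def2-TZVP//B3LYP-D3(BJ)/def2-SVP in the gas phase.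

Now the other end of the path: what separates the ring from the ketene and carbon monoxide, each relaxed on its own? The geometry's own level gives a reaction energy in electronic energy between the separate, relaxed molecules of the two sides at B3LYP-D3(BJ)/def2-SVP in the gas phase that comes to 22.9 kcal/mol. The single points, in the same order, start with a reaction energy in electronic energy between the separate, relaxed molecules of the two sides at M06-2X/6-31G(d)//B3LYP-D3(BJ)/def2-SVP in the gas phase that comes to 21.3 kcal/mol. Then comes a reaction energy in electronic energy between the separate, relaxed molecules of the two sides at PBE0-D3(BJ)/def2-TZVP//B3LYP-D3(BJ)/def2-SVP in the gas phase that comes to 25.9 kcal/mol. The next two are a reaction energy in electronic energy between the separate, relaxed molecules of the two sides at ωB97X-D/6-311+G(d,p)//B3LYP-D3(BJ)/def2-SVP in the gas phase that comes to 18.2 kcal/mol and a reaction energy in electronic energy between the separate, relaxed molecules of the two sides at ωB97X-D/def2-TZVP//B3LYP-D3(BJ)/def2-SVP in the gas phase that comes to 18.5 kcal/mol. The last is a reaction energy in electronic energy between the separate, relaxed molecules of the two sides at ωB97M-V/def2-TZVP//B3LYP-D3(BJ)/def2-SVP in the gas phase that comes to 16.4 kcal/mol.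

How far does each barrier stand from the one at the geometry's own level? Taking the levels in the same order, in electronic energy in the gas phase, the change from B3LYP-D3(BJ)/def2-SVP to M06-2X/6-31G(d)//B3LYP-D3(BJ)/def2-SVP raises the barrier, counted from the reactant at its lowest located minimum, by 1.9 kcal/mol. For the next one, in electronic energy in the gas phase, the change from B3LYP-D3(BJ)/def2-SVP to PBE0-D3(BJ)/def2-TZVP//B3LYP-D3(BJ)/def2-SVP raises the barrier, counted from the reactant at its lowest located minimum, by 4.6 kcal/mol. Then, in electronic energy in the gas phase, the change from B3LYP-D3(BJ)/def2-SVP to ωB97X-D/6-311+G(d,p)//B3LYP-D3(BJ)/def2-SVP raises the barrier, counted from the reactant at its lowest located minimum, by 1.3 kcal/mol. With the other basis set, in electronic energy in the gas phase, the change from B3LYP-D3(BJ)/def2-SVP to ωB97X-D/def2-TZVP//B3LYP-D3(BJ)/def2-SVP raises the barrier, counted from the reactant at its lowest located minimum, by 2.1 kcal/mol. Finally, in electronic energy in the gas phase, the change from B3LYP-D3(BJ)/def2-SVP to ωB97M-V/def2-TZVP//B3LYP-D3(BJ)/def2-SVP moves the barrier, counted from the reactant at its lowest located minimum, by 0.1 kcal/mol, which counts as about the same.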